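Two bonds have to be broken in `C[C@:6]1(c2ccncc2)[CH2:5][O:9][C:2]1=O>>C[C:6](c1ccncc1)=[C:2]=O.[CH2:5]=[O:9]`: C6-C5 and O9-C2. No bond forms between atoms that are unconnected in the reactant. The remaining change lies in two bonds that are already there: C6-C2 rises to a double bond, and C5-O9 rises to a double bond.

The reactant `C[C@:6]1(c2ccncc2)[CH2:5][O:9][C:2]1=O` is a four-membered lactone, and its ring is made of C2, C6, C5 and O9. C2 is the carbonyl carbon and keeps its exocyclic oxygen on both sides of the arrow. C6 is the quaternary carbon next to it, bearing a methyl group and a six-membered nitrogen heterocycle joined through the carbon para to the ring nitrogen. C5 is a methylene carbon, bonded to C6 and O9.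

Read around the ring, the two bonds that break lie opposite each other: C6-C5 and O9-C2 share no atom, and neither do C6-C2 and C5-O9. Each of the four ring atoms stands in two of these bonds: C2 in O9-C2 and C6-C2, C5 in C6-C5 and C5-O9, C6 in C6-C5 and C6-C2, and O9 in O9-C2 and C5-O9. So the ring comes apart into two fragments of two ring atoms each.

The fragment holding C6 and C2 carries the methyl group, the heterocycle and the carbonyl oxygen, and it leaves as the ketene `CC(=C=O)c1ccncc1`. The fragment holding C5 and O9 leaves as formaldehyde `C=O`.

The reactant as drawn has a stereocentre at C6, with four different groups on it: the methyl group, the heterocycle, C5 and C2. In the ketene C6 bears three groups, and the stereocentre is gone. The nitrogen of the heterocycle takes part in none of the bonds that change.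

How high is the barrier to this cleavage?

Energies are electronic, at B3LYP-D3(BJ)/def2-SVP; the barrier is counted from the minimum at the reactant end of the path; each number in a solvent rests on single points at the gas-phase geometries and is set against the gas phase; 0.5 kcal/mol or less counts as about the same. The calculation gives a barrier of 57.0 kcal/mol in the gas phase. In the conductor-like model acetonitrile raises the barrier by 0.1 kcal/mol and toluene raises it by 0.1 kcal/mol: both count as about the same as in the gas phase. In SMD acetonitrile raises the barrier by 0.6 kcal/mol and toluene raises it by 0.6 kcal/mol. For each solvent the two continuum models, the conductor-like one and SMD, give barriers within 0.5 kcal/mol of each other. Charges are IAO charges. The labelled atoms are the four ring atoms of the drawn reactant, the carbonyl carbon C2, the methylene carbon C5, the quaternary carbon C6 and the ring oxygen O9: C6-C5 and O9-C2 break, while C6-C2 and C5-O9 each rise to a double bond. At the transition state the labelled atoms bear about as much charge, signs aside, as at the reactant end of the path. In every 100 steps computed alike whose labelled atoms bear about as much charge, signs aside, at the transition state, acetonitrile in the conductor-like model lowers the barrier in 51, raises it in 16 and leaves it about the same in 33: this step belongs to the 33 with about the same barrier; in SMD acetonitrile raises this step's barrier. B3LYP-D3(BJ)/def2-SVP puts this step's gas-phase barrier too low: on the same geometries ωB97M-V/def2-TZVP gives 64.2 kcal/mol.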